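`COC(OC)[C@@H:9]1[CH2:8][CH:3]=[N:5]1>>COC(OC)/[CH:9]=[N:5]/[CH:3]=[CH2:8]`

`Fc1ccc([C@@H:9]2[CH2:8][CH:3]=[N:5]2)cc1>>Fc1ccc(/[CH:9]=[N:5]/[CH:3]=[CH2:8])cc1`

The two reactions drawn here belong to one class: read from left to right, each is a four-electron ring opening of a 1-azetine.

One thing changes between these two structures: the group on C9. The dimethoxymethyl member has an acetal carbon there, bearing one hydrogen and two methoxy groups. The 4-fluorophenyl member has a benzene ring there, with fluorine on the ring carbon opposite the point of attachment. The rest of the drawing is shared.

Each starting molecule is a four-membered ring of three carbons and one nitrogen, with one double bond in the ring. Going round it, C9 is joined to N5 and to C8, C8 is a methylene joined to C3, and C3 carries one hydrogen and is double-bonded to N5.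

In both members the bond that breaks is C8-C9, and no new bond forms between separate atoms. C3-N5 drops to a single bond, N5-C9 rises to a double bond, and C8-C3 rises to a double bond. The changed group stands directly on a reacting atom: C9 is one end of the bond that breaks.

Each product is an open chain with the nitrogen inside it, running C9, N5, C3, C8 and ending in a methylene at C8. The group stays on C9.

All barriers here are electronic energies from one level, B3LYP-D3(BJ)/def2-SVP; gaps of 1.0 kcal/mol or less are left uncalled; no structure is optimised anew in the solvent model: the geometries are the gas-phase ones; the zero of both barriers is the reactant at its lowest located minimum.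

The dimethoxymethyl member's barrier stands at 33.8 kcal/mol and the 4-fluorophenyl member's at 25.5 kcal/mol in the gas phase: the 4-fluorophenyl member has the lower one, by 8.3 kcal/mol.

The barriers in a conductor-like polarizable continuum model of acetonitrile are 33.6 kcal/mol for the dimethoxymethyl member and 25.9 kcal/mol for the 4-fluorophenyl member: the two lie 7.7 kcal/mol apart, and the 4-fluorophenyl member has the lower barrier.

With the change of medium the dimethoxymethyl member's barrier moves by -0.2 kcal/mol and the 4-fluorophenyl member's by +0.4 kcal/mol; the gap, the 4-fluorophenyl member's barrier less the dimethoxymethyl member's, goes from -8.3 kcal/mol to -7.7 kcal/mol: a move of 0.6 kcal/mol.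

Over 399 counted pairs, made of 336 reactions of this class, a single barrier moves by a median of 0.4 kcal/mol, the gap of a pair by a median of 0.4 kcal/mol, signs left aside; eight of ten gaps keep within 0.9 kcal/mol; counted over the 266 pairs whose gap is called in the gas phase: the same order in the conductor-like model of acetonitrile in 248, the other order in none, too close to call in 18; this pair is among those counted.

When a further pair of the class is taken up, the gap in the conductor-like model of acetonitrile is estimated as the gap in the gas phase, plus or minus 0.9 kcal/mol in eight cases of ten; a single barrier moves no further here than a gap: 0.4 kcal/mol in the median against 0.4 kcal/mol; these numbers leave aside how near the continuum model comes to the truth.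

Worked on this pair: a move of 0.6 kcal/mol, within the 0.9 kcal/mol that eight of ten keep; the pair's order holds: the 4-fluorophenyl member has the lower barrier in the gas phase and in the conductor-like model of acetonitrile.

How often such an estimate holds was counted on some computed cases of the class; for further cases it may hold less often.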